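`CC(=O)[N-:8]/[N+:7](C)=[N:3]/C(F)(F)F.Cl[C:4]#[CH:6]>>CC(=O)[N:8]1[N:7](C)[N:3](C(F)(F)F)[CH:6]=[C:4]1Cl`

`CC(=O)[N-:8]/[N+:7](C)=[N:3]/C(F)(F)F.N#CC[C:4]#[CH:6]>>CC(=O)[N:8]1[N:7](C)[N:3](C(F)(F)F)[CH:6]=[C:4]1CC#N`

One class holds both reactions shown: taken from left to right as drawn, either one is a 1,3-dipolar cycloaddition of an azimine to an alkyne.

The single change between the two structures is the group on C4: a chlorine atom in the chloro member, a cyanomethyl group in the cyanomethyl member. The left-hand side of each member holds two molecules. One is the azimine, a chain of three nitrogen atoms in the order N8, N7, N3. N8 carries the acetyl group and a negative formal charge, N7 carries the methyl group and a positive formal charge, and N3 carries the trifluoromethyl group and a double bond to N7. The other is the alkyne, with a triple bond between C4 and C6 and a hydrogen atom on C6. The right-hand side of each member is one molecule, a five-membered ring of N8, N7, N3, C6 and C4, with no formal charges. Two bonds form, N3-C6 and N8-C4, and they close this ring. N3-N7 drops to a single bond, and C6-C4 drops to a double bond. No connection between atoms is gone. The changed group sits directly on C4, an atom whose bonds change, on both sides of the reaction: on an alkyne carbon on the left, and on a ring carbon bonded to N8 on the right. In the chloro member, chlorine itself is the attached atom. In the cyanomethyl member, the methylene carbon is attached to C4, and the cyano group stands one carbon away from it.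

What is compared throughout is the electronic reaction energy at B3LYP-D3(BJ)/def2-SVP; the four numbers rest on the structures optimised in the gas phase; lower means more negative or less positive, and a lower member is named only where the two differ by more than 1.0 kcal/mol; both reaction energies are defined alike: the difference between the separate, relaxed molecules of the two sides, with the left-hand side subtracted.

The reaction energies in the gas phase are -65.5 kcal/mol (the chloro member) and -71.3 kcal/mol (the cyanomethyl member); the difference comes to 5.8 kcal/mol, and the lower value belongs to the cyanomethyl member.

In a conductor-like polarizable continuum model of toluene the chloro member shows a reaction energy of -63.7 kcal/mol, the cyanomethyl member one of -67.9 kcal/mol: the cyanomethyl member is lower in reaction energy by 4.2 kcal/mol.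

On paper, the cyanomethyl member's reaction forwards and the chloro member's backwards add up to an exchange, whose energy is the cyanomethyl member's reaction energy less the chloro member's.

The step from the gas phase to the conductor-like model of toluene changes the reaction energy of the chloro member by +1.8 kcal/mol and that of the cyanomethyl member by +3.4 kcal/mol; the difference between the two changes by 1.6 kcal/mol, from -5.8 kcal/mol to -4.2 kcal/mol.

Within the class (570 counted pairs from 377 reactions), this change of medium shifts a reaction energy by 3.7 kcal/mol and the difference within a pair by 0.8 kcal/mol, median sizes; in eight pairs out of ten the difference changes by at most 1.7 kcal/mol; of 447 pairs with a lower member in the gas phase, that member is still the lower in the conductor-like model of toluene in 423, the other one in none, and the call is too close in 24; this pair was itself counted.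

Given a further pair from this class, the difference in the gas phase is kept as the estimate in the conductor-like model of toluene, with 1.7 kcal/mol either way covering eight cases out of ten; in 423 of the 447 ranked pairs the lower member stays the same; single reaction energies are shifted at least twice as much, 3.7 kcal/mol against 0.8 kcal/mol in the median; the accuracy of the continuum model is not what these counts test.

The rule, applied to this pair, misses by 1.6 kcal/mol, within the 1.7 kcal/mol allowed; the cyanomethyl member stays the lower member, in the gas phase and in the conductor-like model of toluene.

How often such an estimate holds was counted on some computed cases of the class; for further cases it may hold less often.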